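`CC(C)[B:1](C(C)C)[CH2:4][C:2](C)=[O:8]`

Two isopropyl groups sit on the boron atom B1, and a methyl group sits on the carbonyl carbon C2, in the reaction `CC(C)[B:1](C(C)C)[CH2:4][C:2](C)=[O:8]>>CC(C)[B:1](C(C)C)[O:8][C:2](C)=[CH2:4]`. As drawn, from left to right, this step is a 1,3-shift of boron from carbon to oxygen in an alpha-boryl ketone. In the reactant, the third substituent on B1 is the methylene carbon C4, which bears two hydrogens and links B1 to C2. Each isopropyl group is attached to B1 through its central carbon, which bears two methyl groups. Boron therefore has three neighbours in the reactant, all of them carbon atoms. C2 also has three neighbours: O8, C4 and the methyl carbon. The carbonyl oxygen O8 is bonded to C2 alone, by a double bond. B1 and O8 are not bonded to each other in the reactant, and the connection between them runs through C4 and C2. The atoms B1, C4, C2 and O8 form an open chain in that order, with boron at one end and oxygen at the other. Neither structure contains a ring, neither carries a formal charge, and the two are isomers. Four bonds change, all among these four atoms. B1-O8 forms. B1-C4 breaks. C4-C2 rises to a double bond. C2-O8 drops to a single bond. Each of the four atoms takes part in two of the four changing bonds. The isopropyl groups, the methyl group on C2 and the two hydrogens on C4 take part in none of these changes. The product is a boron enolate, with O8 now between B1 and C2 and with C4 as a terminal methylene end. Both barriers count from the reactant at its lowest located minimum, at B3LYP-D3(BJ)/def2-SVP in the gas phase, with geometries and harmonic frequencies of that level; in this class one molecule passes through the saddle point. Added here is the change in zero-point energy, the energy that a molecule's vibrations keep even at absolute zero. The barrier goes from 9.0 kcal/mol in electronic energy to 8.2 kcal/mol with zero-point energy: by -0.8 kcal/mol. 59 reactions of the class are counted: their median correction is -0.8 kcal/mol, and four of five run from -2.0 kcal/mol to -0.1 kcal/mol. What to try on a further reaction of the class: take off 0.8 kcal/mol, allow a margin of 1.2 kcal/mol; at least four cases in five stayed inside that. Here: 9.0 kcal/mol less 0.8 kcal/mol leaves 8.2 kcal/mol, against 8.2 kcal/mol computed: 0.0 kcal/mol apart, inside the margin.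

How often such an estimate holds was counted on some computed cases of the class; for further cases it may hold less often.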